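How high is the climb for `c1(OC)cc[c:6]([cH:9][c:8]1OC)NCCNc1ccnc2cc(Cl)ccc21.[CH3:3]>>C1C(=[C:8](OC)[C@H:9]([CH3:3])[C:6](C=1)NCCNc1ccnc2c1ccc(c2)Cl)OC`, and how long is the new bond at the transition state?

Let us take this patiently. The forecaster reasoned that a methyl radical would react fairly readily, and that the ring would have to pay for losing its aromatic character. The drawing shows an attack of a small carbon radical at a carbon of a six-membered aromatic ring.

Look at the drawing first. In the substrate, C9 carries a hydrogen and stands between C6, which bears the nitrogen of the side chain, and C8, which bears a methoxy group. The bond C9-C3 forms, and in the product C9 carries both that hydrogen and the methyl carbon C3. As drawn, C6-C9 and C9-C8 each drop to a single bond.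

Now back to the forecast. The forecaster expected the amino group on C6 and the methoxy group on C8 to stabilise the unpaired electron directly, which should lower the climb a little. It argued that a weakly nucleophilic radical would get no polar assistance from this electron-rich ring. The two substituents beside C9 should add a small cost. The forecaster reasoned that dispersion attraction to the large substrate should lower the energy of the transition state. The forecaster concluded that these effects would nearly cancel, with a slight net lowering of the barrier. It reasoned that the transition state would be early, with the forming bond long.

Let us turn to the calculation. The origin of the energies and structures is OrbMol v2 (a neural network potential). Counting starts at the separate molecules, in gas-phase electronic energy.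

Comparing the two sides of the step, the computation finds a -15.9 kcal/mol reaction energy, between the isolated, relaxed molecules of the two sides. The climb itself comes out as a barrier of 8.3 kcal/mol. The blind guess of 8.5 kcal/mol for the barrier came out 0.2 kcal/mol too high. The path was traced from a single starting conformer.

Next come the two ring bonds at the carbon under attack. One of them shows C6-C9 of length 1.40 Å at the path's reactant end, C6-C9 measuring 1.43 Å at the transition state and C6-C9 measuring 1.50 Å at the path's end. The other shows a C9-C8 separation of 1.38 Å at the path's reactant end, C9-C8 measuring 1.41 Å at the saddle point and C9-C8 measuring 1.50 Å at the product end of the path.

That leaves the new bond, which answers the second part of your question. The optimised product has a C9-C3 separation of 1.55 Å at the path's end. The saddle point has C9-C3 of length 2.17 Å at the saddle. The forecast of 2.31 Å for C9-C3 lay 0.14 Å too long. The potential aims to copy ωB97M-V/def2-TZVPD. A fit to DFT on related steps raised the energy of the separated reactants by four tenths of a kcal/mol.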